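`O=[C:7]=[CH:5]Cl.C[C:4](C)=[C:3]=O`

The bonds to make are C5-C3 and C7-C4, between the labelled atoms of this drawing: `O=[C:7]=[CH:5]Cl.C[C:4](C)=[C:3]=O>>C[C:4]1(C)[C:7](=O)[C@@H:5](Cl)[C:3]1=O`. The step drawn here, read from left to right, is a [2+2] cycloaddition of two ketenes to a cyclobutane-1,3-dione. On the left stands `O=[C:7]=[CH:5]Cl`, a ketene whose carbonyl carbon is C7 and whose other end, C5, carries one hydrogen and one chlorine. Its partner `C[C:4](C)=[C:3]=O` is a ketene with carbonyl carbon C3 and with two methyl groups on its other end, C4. On the right stands `C[C:4]1(C)[C:7](=O)[C@@H:5](Cl)[C:3]1=O`. Here C5-C3 forms, from the chlorine-bearing carbon to the carbonyl carbon of the partner, and C7-C4 forms, from the carbonyl carbon of the chlorine-bearing ketene to the carbon with the two methyl groups. No bond is lost outright: C5-C7 drops to a single bond, and C4-C3 drops to a single bond. The product is a four-membered carbon ring with two ketone groups. Only the level of the energy changes: the geometries are those of B3LYP-D3(BJ)/def2-SVP; a reaction energy is the difference between the separate, relaxed molecules of the two sides; the comparison is of electronic energies in the gas phase. The reaction energy of this step is -27.5 kcal/mol at B3LYP/def2-SVP, -33.9 kcal/mol at B3LYP-D3(BJ)/def2-SVP; the shift is -6.4 kcal/mol. In this class, with 52 steps counted, the median shift is -7.3 kcal/mol and eight of ten fall between -7.9 kcal/mol and -5.2 kcal/mol; among those counted, this step lies inside that span. For a further step in this class, the estimate of the reaction energy at B3LYP-D3(BJ)/def2-SVP is the value at B3LYP/def2-SVP less 7.3 kcal/mol, give or take 2.1 kcal/mol, as far as that span reaches from the median; that margin is on the change of level alone. Applied to this step, the rule turns -27.5 kcal/mol into -34.8 kcal/mol (less 7.3 kcal/mol), where B3LYP-D3(BJ)/def2-SVP gives -33.9 kcal/mol, 0.9 kcal/mol away, inside the margin.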